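`COC(=O)C[C:3]#[N+:6][S-:2].C/[CH:8]=[CH:1]/C=O`

Take the bonds that have to change, class. Two bonds form, C3-C8 and S2-C1. Two more change their order: C3-N6 drops to a double bond, and C8-C1 drops to a single bond. Here is the reaction as drawn, with the atoms labelled: `COC(=O)C[C:3]#[N+:6][S-:2].C/[CH:8]=[CH:1]/C=O>>COC(=O)C[C:3]1=[N:6][S:2][C@@H:1](C=O)[C@@H:8]1C`

As drawn, from left to right, this step is a 1,3-dipolar cycloaddition of a nitrile sulfide to an alkene.

What do you see on the left? In the nitrile sulfide, C3 carries a methylene group with the methyl ester on it. C3 is triple-bonded to N6, which bears the formal positive charge, and S2 at the far end bears the formal negative charge. In the alkene, C8 carries a methyl group and C1 carries the aldehyde group. And on the right? C3 has C8 as a new neighbour and S2 has C1, so C3, N6, S2, C1 and C8 make up a closed chain. The product as drawn holds a five-membered ring, and both formal charges are gone. C3 keeps the ester side chain, C1 keeps the aldehyde group and C8 keeps the methyl group.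

The drawing gives you the two ends; the path between them is what we walk now. For the numbers ahead, unless something else is named, an energy here is an electronic energy at B3LYP-D3(BJ)/def2-SVP in the gas phase, and a barrier is counted from the complex of the two partners. Also, the bond orders are of Wiberg's kind, in the IAO basis and the charges are IAO charges.

Put your eye on C3 and C8, and on S2 and C1, at a point on the climb: at 25% of the stretch of the path in which the bonds change the electronic energy at B3LYP-D3(BJ)/def2-SVP in the gas phase is 8.9 kcal/mol above the complex of the two partners, with C3-C8 at 2.23 Å (bond order 0.26), S2-C1 at 2.84 Å (0.16).

Where does the transition state lie? The transition state comes at 28% of the stretch of the path in which the bonds change. Judged by how far the bond changes have come, the transition state is early.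

How high is it above the complex? The calculation finds a barrier in electronic energy above the complex of the two partners at B3LYP-D3(BJ)/def2-SVP in the gas phase that comes to 9.1 kcal/mol. Beside it stands a barrier in electronic energy above the complex of the two partners at ωB97M-V/def2-TZVP//B3LYP-D3(BJ)/def2-SVP in the gas phase that comes to 12.8 kcal/mol.

Do C3-C8 and S2-C1 change together, or one after the other? Along the path the bonds change in one stage. C3-C8 reaches half of its change at 39% of the stretch of the path in which the bonds change, and S2-C1 reaches half of its change at 53% of that stretch.

Now look again at C3 and C8, then at S2 and C1: at 49% of the stretch of the path in which the bonds change the electronic energy at B3LYP-D3(BJ)/def2-SVP in the gas phase is 2.6 kcal/mol above the complex of the two partners, with C3-C8 at 1.84 Å (bond order 0.67), S2-C1 at 2.69 Å (0.41).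

The point at 49% of that stretch is not the path's end: its energy stands 36.0 kcal/mol above the minimum at the product end of the path. The step as a whole carries a reaction energy in electronic energy between the minima at the two ends of the path at B3LYP-D3(BJ)/def2-SVP in the gas phase that comes to -33.4 kcal/mol. On the same geometries the more reliable ωB97M-V/def2-TZVP gives this step a reaction energy of -43.7 kcal/mol.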